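What the forecaster had before it were the structures, the two bonds that change, the level of theory and the medium; it saw no number of the calculation. Drawn with its labels, the reaction is `C(Cn1cn[c:2](c1Cl)[Cl:6])CNC(=O)c1ccc(c2[nH]c(nc12)-c1c(Cl)cc(Cl)cc1)O.[NH2:9]CCC>>c1cc(c(cc1Cl)Cl)-c1[nH]c2c(c(ccc2O)C(NCCCn2cn[c:2](c2Cl)[NH2+:9]CCC)=O)n1.[Cl-:6]`. In kind, the step is an attack by a neutral amine at a chlorine-bearing heteroaryl carbon.

The substrate holds a five-membered ring of two nitrogens and three carbons, and a chlorine sits on each of two neighbouring ring carbons. In that ring C2 bears Cl6 and is bonded to a ring nitrogen. A three-carbon chain joins the other ring nitrogen to an amide group. The propylamine brings N9. C2-N9 forms and C2-Cl6 breaks. The products are a cation with a formal positive charge on N9 and a chloride ion.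

The forecaster judged this ring a poor electrophile. It reasoned that the ring nitrogen bearing the alkyl chain would donate its lone pair into the ring. The forecaster thought that the adjacent ring nitrogen and the neighbouring chlorine would help only slightly. It concluded that no stable addition intermediate should form and that one concerted displacement was more likely. The forecaster argued that the main cost in the gas phase would be charge separation. It reasoned that a neutral amine and a neutral ring would have to develop an ammonium centre and an incipient chloride with nothing to stabilize them. This charge separation was thought to make the transition state fairly late. The forecaster expected the carbon-nitrogen bond to be largely formed at the transition state and the carbon-chlorine bond to be substantially stretched.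

Both energies and geometries were obtained with a neural network potential, OrbMol v2. Counting starts at the separate molecules, in gas-phase electronic energy. For the step drawn here, the calculation gives a 35.4 kcal/mol barrier. The blind forecast of 42.0 kcal/mol for the barrier was 6.6 kcal/mol too high. The path was followed from a single starting conformer.

The saddle point can be described by its bonding and by its distances. GFN2-xTB gave the Wiberg bond orders and the charges. The saddle point carries a bond order of 0.51 for C2-N9 in the transition structure and a bond order of 0.73 for C2-Cl6. As for the two partners, the substrate has taken up electron density at the saddle point, and the propylamine has given up electron density at the saddle point.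

For the bond to Cl6, the reactant has a C2-Cl6 distance of 1.71 Å at the reactant end, and the saddle point has a C2-Cl6 distance of 1.92 Å in the transition structure. The forecast of 2.40 Å for C2-Cl6 turned out 0.48 Å too long. For the bond to N9, the product has C2-N9 at 1.44 Å at the end of the path, and the computed saddle point shows C2-N9 measuring 1.78 Å in the transition structure. The guess of 1.62 Å for C2-N9 lay 0.16 Å too short. The potential was fitted to ωB97M-V with def2-TZVPD. To match DFT on like steps, the energy of the saddle point was lowered by three tenths of a kcal/mol.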